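Three bonds are at stake in `C(C#CCCCCC[CH:4]=[O:10])#CC#CCCCCC#N.C/[CH:2]=[CH:5]/[N:8]1CCC[C@H]1[C:11](=O)[OH:7]>>[N+:8]1(=[CH:5]\[C@H:2](C)[C@H:4]([OH:10])CCCCCC#CC#CC#CCCCCC#N)/CCC[C@H]1[C:11]([O-:7])=O`: C4-C2 and O10-H7 form, and H7-O7 breaks.

What happens here is an addition of a proline enamine to an aldehyde.

Now the drawn structures. In the substrate C4 is the aldehyde carbon, double-bonded to O10, and it carries a chain with three carbon-carbon triple bonds and a terminal cyano group. In the propanal proline enamine C2 is the methyl-bearing carbon of the carbon-carbon double bond, C5 is its partner bound to the ring nitrogen N8, and H7 stands on O7 of the acid group. In the product C4 and C2 are joined, O10 bears the former H7 as a hydroxyl group, N8 carries a positive charge and O7 a negative one. C4-O10 drops to a single bond, C5-C2 becomes a single bond, and N8-C5 becomes a double bond.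

How high is the saddle point between these two sides? What number does it take in another kind of energy? And from which zero is it measured?

To put a height on it: energies are gas-phase electronic energy, measured from the isolated molecules, except where stated. The geometries and energies were obtained with a neural network potential, OrbMol v2. The calculation gives the step a barrier of 5.0 kcal/mol in electronic energy above the separated molecules. One starting conformer underlies the barrier.

Now the kind of energy. The treatment of low modes after Grimme gives each vibration an entropy between that of a harmonic oscillator and that of a free rotor, closer to the rotor the softer the vibration, while zero-point energy and enthalpy stay harmonic. The barrier from the separate molecules climbs by 16.4 kcal/mol once free energy (298 K, 1 atm, low modes after Grimme) is used instead of electronic energy. In free energy this step has a barrier of 21.4 kcal/mol in free energy above the separated molecules.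

Next, the zero of the count. The two partners can be taken as separated molecules, or as the one bound unit that they form at a minimum. From the partners' complex the electronic barrier is 12.8 kcal/mol higher than from the separate molecules. In electronic energy the step then has a barrier of 17.8 kcal/mol in electronic energy above the complex of both partners. In free energy it has a barrier of 20.0 kcal/mol in free energy above the complex of both partners.

Where does the step lead, with C4-C2 and O10-H7 in place?

This step shows a -0.7 kcal/mol reaction energy in electronic energy between the two end minima (the zero here is the complex, not the isolated molecules). The potential was fitted to ωB97M-V in def2-TZVPD. A correction fitted to DFT on similar steps lowered the energy of the saddle point by three tenths of a kcal/mol.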